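I start with what the forecaster could see. It had the structures, the bonds that change, the level and the medium. It had no number from the calculation. I take the same position and read the drawing before anything else.

The reaction is `C[C:1]1(C)O[C:7]1(N)[OH:5].[NH:2]=[CH2:6]>>C[C:1](C)(O[C:7](N)=[O:5])[CH2:6][NH2:2]`. Partner A is `C[C:1]1(C)O[C:7]1(N)[OH:5]`, which bears C1, H5, O5 and C7, and partner B is `[CH2:6]=[NH:2]`, which bears N2 and C6.

I go through partner A atom by atom. C1 carries two methyl groups. C1, C7 and the ring oxygen make a three-membered ring. C7 carries an amino group and the hydroxyl group O5-H5. Partner B is simple. It has a double bond from C6 to N2, C6 bears two hydrogens, and N2 bears one.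

Now the product. C1 keeps its two methyl groups and its oxygen. That oxygen stays on C7, and C7 keeps its amino group. O5 is now a carbonyl oxygen on C7. C1 is bonded to C6, C6 is bonded to N2, and N2 now bears the former H5.

I commit to the bookkeeping. C1-C6 forms. N2-H5 forms. C1-C7 breaks. O5-H5 breaks. C7-O5 rises to a double bond. C6-N2 drops to a single bond. I walk through C1, C6, N2, H5, O5 and C7 and arrive back at C1. The reacting atoms form a ring of six atoms at the transition state.

The forecaster pictured all this as one concerted transfer around that ring. It reasoned that opening the three-membered ring would release energy, and that a new carbonyl would release energy too. It argued that the oxygen on C1 should stabilize positive charge on C1 during the stretching of C1-C7, but that polarity is probably mistaken, since C1 more likely takes that bond's electrons and turns carbanion-like. The forecaster thought that breaking a carbon-carbon bond alongside a proton transfer should still carry a cost. The forecaster concluded that the barrier should lie under that of a hydrocarbon ene reaction and over that of a simple addition. It expected C1-C6 to be long at the transition state. It expected C1-C7 to be stretched past its normal length and still unbroken. The forecaster judged that so exothermic a step should have a central transition state.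

Now I turn to the calculation, and I take the energies. Unless something else is named, an energy here is an electronic energy at M06-2X/def2-TZVP on geometries from B3LYP-D3(BJ)/def2-SVP in the gas phase, and a barrier is counted from the complex of the two partners. I begin with a barrier in electronic energy above the separated molecules at B3LYP-D3(BJ)/def2-SVP in the gas phase that comes to 19.0 kcal/mol. Next comes a barrier in electronic energy above the complex of the two partners at M06-2X/def2-TZVP//B3LYP-D3(BJ)/def2-SVP in the gas phase that comes to 35.5 kcal/mol. The blind forecast of 28.0 kcal/mol for the barrier in electronic energy above the complex of the two partners at M06-2X/def2-TZVP//B3LYP-D3(BJ)/def2-SVP in the gas phase came out 7.5 kcal/mol too low. Over the whole step the calculation gives a reaction energy of -51.1 kcal/mol in electronic energy between the minima at the two ends of the path at M06-2X/def2-TZVP//B3LYP-D3(BJ)/def2-SVP in the gas phase.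

What does the saddle point ask of each partner? The calculation counts 76.4 kcal/mol of electronic energy to distort partner A into its transition-state shape at B3LYP-D3(BJ)/def2-SVP in the gas phase. Beside it stands 4.0 kcal/mol of electronic energy to distort partner B into its transition-state shape at B3LYP-D3(BJ)/def2-SVP in the gas phase. Against these I set an electronic interaction energy of -61.5 kcal/mol between the two distorted partners at the transition state at B3LYP-D3(BJ)/def2-SVP in the gas phase. The orbitals come next. The gap from the HOMO of partner A to the LUMO of partner B at B3LYP-D3(BJ)/def2-SVP, 6.4 eV, is smaller than the gap from the HOMO of partner B to the LUMO of partner A at B3LYP-D3(BJ)/def2-SVP, 8.4 eV.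

Then the geometry. At the new carbon-carbon link I read C1-C6 measuring 2.53 Å at the transition state. The forecast of 2.10 Å for C1-C6 came out 0.43 Å too short. The ring bond shows C1-C7 measuring 1.48 Å at the reactant end of the path and C1-C7 measuring 1.73 Å at the transition state. The forecast of 1.92 Å for C1-C7 came out 0.19 Å too long.

Now H5. Its old bond shows O5-H5 measuring 0.99 Å at the reactant end of the path and O5-H5 measuring 1.45 Å at the transition state. Its new bond shows N2-H5 measuring 1.12 Å and N2-H5 measuring 1.02 Å at the product end of the path. The saddle point has a single imaginary frequency of 659i cm-1. Of the stretching of the four forming and breaking bonds in the imaginary mode, O5-H5 makes up 69%, and of the stretching of the four forming and breaking bonds in the imaginary mode, N2-H5 makes up 20%.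

I want a measure of progress for each bond. By bond order is meant the Wiberg bond order in the IAO basis, by charge the IAO charge, at B3LYP-D3(BJ)/def2-SVP. C1-C6 has made 21% of its change in bond order at the transition state, and C1-C7 has made 38% of its change in bond order. N2-H5 has made 64% of its change in bond order, and O5-H5 has made 67% of its change in bond order. On average the four forming and breaking bonds stand at 48% of their change in bond order. The step has a synchronicity of 0.75 at the transition state. The path has a single stage. The blind forecast that the transition state would be central holds: the saddle point is central.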